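Let us start with what the drawing shows. The diene `C1CC1[C:7]([CH:8]=[CH2:6])=[CH2:4]` carries a cyclopropyl group on C7, the inner carbon next to the methylene end C4; the other end is C6, joined to C8. The partner `O=C[C:3](Cl)=[CH2:2]` has a chlorine and an aldehyde group on C3, and C2 is a bare methylene. Two bonds form, C6-C3 and C4-C2, and they close the cyclohexene `O=C[C@]1(Cl)CC=C(C2CC2)CC1`. At the transition state the reacting atoms form a ring of six, in the exo arrangement, with the aldehyde carbonyl group s-cis to the C3-C2 double bond.

Before any number goes on the board, we retell what a forecaster made of these structures alone. The forecaster reasoned that the aldehyde group and the chlorine activate the alkene partner. It reasoned that the cyclopropyl group feeds electron density into the diene. It thought that reaching the reactive shape of the diene adds a small cost, and that the exo arrangement should place this path above the endo one. For the reaction energy, the forecaster argued that trading three pi bonds for two sigma bonds and one pi bond should release much energy, and that the quaternary chlorinated carbon should temper the release slightly.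

Now we need a convention: what follows is electronic energy at ωB97M-V/def2-TZVP on geometries from B3LYP-D3(BJ)/def2-SVP in the gas phase wherever nothing else is named, with each barrier counted from the separated molecules. For this saddle point we write down a barrier in electronic energy above the separated molecules at ωB97M-V/def2-TZVP//B3LYP-D3(BJ)/def2-SVP in the gas phase that comes to 14.2 kcal/mol. On that climb, the blind forecast of 17.0 kcal/mol for the barrier in electronic energy above the separated molecules at ωB97M-V/def2-TZVP//B3LYP-D3(BJ)/def2-SVP in the gas phase lies 2.8 kcal/mol over the calculated value. For the energy of the whole step we have a reaction energy in electronic energy between the separate, relaxed molecules of the two sides at ωB97M-V/def2-TZVP//B3LYP-D3(BJ)/def2-SVP in the gas phase that comes to -49.7 kcal/mol. The blind forecast of -38.0 kcal/mol for the reaction energy in electronic energy between the separate, relaxed molecules of the two sides at ωB97M-V/def2-TZVP//B3LYP-D3(BJ)/def2-SVP in the gas phase lies 11.7 kcal/mol over the calculated value.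

The same saddle point can be quoted in other kinds of energy. Zero-point energy is the vibrational energy that a molecule keeps even in its lowest vibrational state. With it included, the calculation finds a barrier in electronic energy with zero-point energy above the separated molecules at ωB97M-V/def2-TZVP//B3LYP-D3(BJ)/def2-SVP in the gas phase that comes to 15.9 kcal/mol. The enthalpy comes next, as a barrier in enthalpy above the separated molecules at ωB97M-V/def2-TZVP//B3LYP-D3(BJ)/def2-SVP in the gas phase that comes to 15.3 kcal/mol. Then the free energy, which appears as a barrier in free energy (harmonic, 1 atm) above the separated molecules at ωB97M-V/def2-TZVP//B3LYP-D3(BJ)/def2-SVP in the gas phase that comes to 29.0 kcal/mol. With the other treatment of the low modes we get a barrier in free energy (low modes after Grimme, 1 atm) above the separated molecules at ωB97M-V/def2-TZVP//B3LYP-D3(BJ)/def2-SVP in the gas phase that comes to 29.7 kcal/mol. Changing the standard state as well leaves us with a barrier in free energy (low modes after Grimme, 1 M) above the separated molecules at ωB97M-V/def2-TZVP//B3LYP-D3(BJ)/def2-SVP in the gas phase that comes to 27.8 kcal/mol.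

From where do we count? With the second starting point on the board, we obtain a barrier in electronic energy above the complex of the two partners at ωB97M-V/def2-TZVP//B3LYP-D3(BJ)/def2-SVP in the gas phase that comes to 17.5 kcal/mol. For the free energy from that same complex, the board shows a barrier in free energy (low modes after Grimme, 1 M) above the complex of the two partners at ωB97M-V/def2-TZVP//B3LYP-D3(BJ)/def2-SVP in the gas phase that comes to 20.0 kcal/mol.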